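`C[CH:5]=[CH2:6].Fc1ccc([C:3](=[O:8])[O:4][OH:9])cc1>>C[C@H:5]1[CH2:6][O:9]1.Fc1ccc([C:3]([OH:8])=[O:4])cc1`

`[CH2:6]=[CH2:5].Fc1ccc([C:3](=[O:8])[O:4][OH:9])cc1>>[CH2:6]1[CH2:5][O:9]1.Fc1ccc([C:3]([OH:8])=[O:4])cc1`

Taken from left to right as drawn, each of the two reactions is an epoxidation of an alkene by a peracid (the Prilezhaev reaction).

One change between the two: the methyl member has a methyl group on C5, and the hydrogen member has a hydrogen there. Left-hand side of the methyl member: propene and a peracid with a fluorine on its benzene ring. Left-hand side of the hydrogen member: ethene and that peracid. Right-hand side of the methyl member: methyloxirane and the fluorinated benzoic acid. Right-hand side of the hydrogen member: oxirane and that acid. Each oxirane is a three-membered ring. Its ring atoms are C5, C6 and O9.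

The bond changes are identical in the two members, so I note them once. C6-O9 forms. C5-O9 forms. H9-O8 forms. O9-O4 breaks, and O9-H9 breaks. C6-C5 drops to a single bond. C3-O8 drops to a single bond, and O4-C3 rises to a double bond.

Where the methyl group sits: directly on C5, an atom whose bonds change, on each side. On the left, C5 is a carbon of the double bond; on the right, it is a ring carbon.

Gas phase and electronic energy are common to the four reaction energies; the structures of reactants and products were optimised once, at B3LYP-D3(BJ)/def2-SVP, and both levels use them; for both members the reaction energy is taken between the separate, relaxed molecules of the two sides, right-hand side less left-hand side; two reaction energies within 1.0 kcal/mol of each other are too close to call; otherwise the more negative one is named as the lower.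

Taken at B3LYP-D3(BJ)/def2-SVP, the reaction energy is -48.8 kcal/mol in the methyl member's case and -47.1 kcal/mol in the hydrogen member's, so that the methyl member lies 1.7 kcal/mol lower.

The methyl member has a reaction energy of -50.7 kcal/mol at ωB97M-V/def2-TZVP, the hydrogen member one of -48.7 kcal/mol; the two differ by 2.0 kcal/mol, with the methyl member the lower.

Subtracting the methyl member's reaction energy from the hydrogen member's gives the energy of a formal exchange: the hydrogen member's reaction forwards, the methyl member's backwards.

As the level changes, the methyl member's reaction energy shifts by -1.9 kcal/mol, the hydrogen member's by -1.6 kcal/mol; the difference between the two changes by 0.3 kcal/mol, from +1.7 kcal/mol to +2.0 kcal/mol.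

The count for this class covers 756 pairs built from 492 reactions: one reaction energy shifts by 1.8 kcal/mol and a pair's difference by 0.2 kcal/mol (median sizes); in eight pairs out of ten the difference changes by 0.5 kcal/mol at most; for the 418 pairs that can be ranked at B3LYP-D3(BJ)/def2-SVP, the ranking at ωB97M-V/def2-TZVP is the same in 390, reversed in none and too close to call in 28; this pair was itself counted for the class.

In the case of one more pair from this class, carry the difference at B3LYP-D3(BJ)/def2-SVP over unchanged; eight times out of ten the difference at ωB97M-V/def2-TZVP lies within 0.5 kcal/mol of that; in 390 of the 418 ranked pairs the lower member stays the same; single reaction energies are shifted at least twice as much, 1.8 kcal/mol against 0.2 kcal/mol in the median; the counts compare one setting with the other and give no verdict on either level.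

The rule, applied to this pair, misses by 0.3 kcal/mol, within the 0.5 kcal/mol allowed; at B3LYP-D3(BJ)/def2-SVP as at ωB97M-V/def2-TZVP, the lower reaction energy belongs to the methyl member.

How often such an estimate holds was counted on some computed cases of the class; for further cases it may hold less often.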